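The forecaster could see the drawn structures, the bonds that change, the level of theory and the medium. No energy, length, bond order or charge of the calculation was in its view. The drawn step was this: `C/[N:2]=[CH:9]/[O:6][C:3](=O)c1cccc(Cl)c1>>C[N:2]([CH:9]=[O:6])[C:3](=O)c1cccc(Cl)c1`. As drawn, from left to right, this step is a Mumm rearrangement.

On the left, O6 links the carbonyl carbon C3 to C9. C9 carries one hydrogen and a double bond to N2, and N2 bears a methyl group. C3 also bears a benzene ring with a chlorine in the meta position. On the right, N2 bears three groups: the methyl group, a formyl group made of C9 and O6, and the aroyl group around C3. The two sides are isomers, so the whole change happens within one molecule. N2-C3 forms and O6-C3 breaks. C9-N2 drops to a single bond, and C9-O6 rises to a double bond.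

The forecaster reasoned that N2 would attack C3 through its lone pair while O6-C3 would lengthen. It reasoned, mistakenly, that the electrons of the carbon-nitrogen double bond would shift toward O6, the new carbonyl oxygen; that bond's π electrons move onto N2, while O6 supplies the new π bond. The forecaster argued that N2, C9, O6 and C3 would have to lie close together at the transition state. It judged this geometric constraint to be the main cost of the step. The aryl ring and its chlorine were thought to make C3 more electrophilic. The methyl group was thought to keep N2 nucleophilic. The forecaster concluded that the geometric constraint would outweigh both of these aids and would decide the height of the barrier.

For the geometry, the forecaster reasoned that the acyl group would pass between two heteroatoms with similar bonding preferences, so the two changing bonds should have comparable lengths. It thought two carbonyl groups on one nitrogen more stable than the imidate linkage. The forecaster expected this stability to pull the transition state slightly toward the reactant side. N2-C3 should then be somewhat longer than O6-C3, and the two lengths should stay close to each other. The forecaster judged that the transition state would be central.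

The optimised minima have an O6-C3 distance of 1.40 Å at the reactant end of the path and an N2-C3 distance of 1.42 Å at the product end of the path. The new bond to nitrogen comes out with an N2-C3 distance of 1.91 Å at the transition state. The forecast of 1.95 Å for N2-C3 came out 0.04 Å too long, which counts as a hit. The departing bond to oxygen has an O6-C3 distance of 1.81 Å. The forecast of 1.87 Å for O6-C3 came out 0.06 Å too long, which counts as a hit.

The energies come next. What follows is electronic energy with zero-point energy at PBE0-D3(BJ)/def2-TZVP on geometries from B3LYP-D3(BJ)/def2-SVP in the gas phase wherever nothing else is named, with each barrier counted from the minimum at the reactant end of the path. The step as a whole comes with a reaction energy in electronic energy with zero-point energy between the minima at the two ends of the path at PBE0-D3(BJ)/def2-TZVP//B3LYP-D3(BJ)/def2-SVP in the gas phase that comes to -16.0 kcal/mol. On the way there stands a 19.2 kcal/mol barrier in electronic energy with zero-point energy above the minimum at the reactant end of the path at PBE0-D3(BJ)/def2-TZVP//B3LYP-D3(BJ)/def2-SVP in the gas phase. The blind forecast of 28.0 kcal/mol for the barrier in electronic energy with zero-point energy above the minimum at the reactant end of the path at PBE0-D3(BJ)/def2-TZVP//B3LYP-D3(BJ)/def2-SVP in the gas phase came out 8.8 kcal/mol too high.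

The electronic structure of the saddle point remains. By bond order is meant the Wiberg bond order in the IAO basis, by charge the IAO charge, at B3LYP-D3(BJ)/def2-SVP. The two bonds to C3 show an N2-C3 bond order of 0.42 at the transition state and an O6-C3 bond order of 0.45. The two bonds to C9 show a C9-O6 bond order of 1.33 and a C9-N2 bond order of 1.60. For the nitrogen, the calculation has N2 with a charge of -0.32 e at the reactant end of the path and N2 with a charge of -0.26 e at the transition state. For the oxygen that links the two carbons, it has O6 with a charge of -0.34 e at the reactant end of the path and O6 with a charge of -0.43 e at the transition state. The carbon under attack has C3 with a charge of 0.53 e at the reactant end of the path and C3 with a charge of 0.48 e at the transition state.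

How far have the two bonds come? N2-C3 has covered 40% of the way to its product bond order, and O6-C3 has covered 51% of the way to its product bond order. The two forming and breaking bonds have made 45% of their change in bond order on average, with a synchronicity of 0.87 at the transition state. The blind forecast that the transition state would be central holds: the saddle point is central.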